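`CO[C:3]1=[C:5](c2ccccn2)[CH2:1][N:2]=[N:4][CH2:6]1>>CO[C:3]([C:5](c1ccccn1)=[CH2:1])=[CH2:6].[N:2]#[N:4]`

`CO[C:3]1=[C:5]([N+](=O)[O-])[CH2:1][N:2]=[N:4][CH2:6]1>>CO[C:3]([C:5]([N+](=O)[O-])=[CH2:1])=[CH2:6].[N:2]#[N:4]`

Taken from left to right as drawn, the one reaction is a retro-Diels-Alder loss of dinitrogen from a 3,6-dihydropyridazine to a diene and so is the other.

A single change separates the two structures: the 2-pyridyl member bears a 2-pyridyl ring on C5, bonded through a ring carbon, and the nitro member bears a nitro group there, bonded through its nitrogen. On the left-hand side of each reaction stands one molecule, a six-membered ring of four carbons and two nitrogens, running C1, N2, N4, C6, C3, C5 and back to C1, with double bonds between N2 and N4 and between C3 and C5. On the right-hand side stand two molecules: the open-chain diene, with C1 and C6 as its methylene ends, and dinitrogen, made of N2 and N4. The same bonds change in both members. C1-N2 and C6-N4 break, which opens the ring. C1-C5 rises to a double bond. C3-C6 rises to a double bond. C5-C3 drops to a single bond. N4-N2 rises to a triple bond. The changed group stands on C5 on both sides. C5 is itself an atom whose bonds change, through C1-C5 and C5-C3. C1, the carbon of the broken C1-N2 bond, is bonded to C5; C6, the carbon of the broken C6-N4 bond, is reached from C5 through C3.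

The four numbers rest on the structures optimised in the gas phase; which member has the lower, that is the more negative, reaction energy is said only for differences above 1.0 kcal/mol; neither the kind of energy nor the level changes: each number is an electronic reaction energy at B3LYP-D3(BJ)/def2-SVP; one definition serves both members: right-hand side less left-hand side, taken between the separate, relaxed molecules of the two sides.

The 2-pyridyl member has a reaction energy of -30.1 kcal/mol in the gas phase, the nitro member one of -33.2 kcal/mol: a difference of 3.1 kcal/mol, and the nitro member lies lower.

In a conductor-like polarizable continuum model of acetonitrile, -26.6 kcal/mol is computed as the reaction energy of the 2-pyridyl member, -25.9 kcal/mol as that of the nitro member, 0.7 kcal/mol from each other: no lower member is named.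

Subtracting the 2-pyridyl member's reaction energy from the nitro member's gives the energy of a formal exchange: the nitro member's reaction forwards, the 2-pyridyl member's backwards.

The step from the gas phase to the conductor-like model of acetonitrile changes the reaction energy of the 2-pyridyl member by +3.5 kcal/mol and that of the nitro member by +7.3 kcal/mol; the difference was -3.1 kcal/mol and becomes +0.7 kcal/mol: a change of 3.8 kcal/mol.

The count for this class covers 315 pairs built from 253 reactions: 0.4 kcal/mol is the median size of a difference's change, 3.2 kcal/mol that of a reaction energy's shift; in eight pairs out of ten the change is 0.8 kcal/mol or less; a lower member is named in the gas phase in 240 pairs; in the conductor-like model of acetonitrile that member stays lower in 221, gives way in 1, and the call is too close in 18; this pair is part of that count.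

In the case of one more pair from this class, take the difference as it stands in the gas phase and use that value in the conductor-like model of acetonitrile: eight pairs out of ten stay within 0.8 kcal/mol; the ranking is kept in 221 of 240 ranked pairs; for a single reaction energy the median shift is 3.2 kcal/mol, two times the difference's 0.4 kcal/mol or more; agreement between the two settings is counted; the accuracy of the continuum model is a separate matter.

The rule, applied to this pair, misses by 3.8 kcal/mol, outside the 0.8 kcal/mol allowed; and a ranking is possible in the gas phase (the nitro member lower) but not in the conductor-like model of acetonitrile.

How often such an estimate holds was counted on some computed cases of the class; for further cases it may hold less often.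

With the geometries unchanged, a better level, ωB97M-V/def2-TZVP, gives gas-phase reaction energies of -38.1 kcal/mol for the 2-pyridyl member and -39.1 kcal/mol for the nitro member. By those values the two reaction energies are too close to rank. In acetonitrile, by the same solvent shifts as above, they become -34.6 kcal/mol for the 2-pyridyl member and -31.8 kcal/mol for the nitro member, so there the 2-pyridyl member has the lower reaction energy.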